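What happens to the ring in `COC(=O)C[C:5]1=[CH:9][CH2:6]N(C)[CH2:7]1>>COC(=O)C[c:5]1[cH:9][cH:6]n(C)[cH:7]1.[H][H]`, and how high is the barrier of that step?

Let us begin with the groups around the reacting atoms, reading the left-hand structure, `COC(=O)C[C:5]1=[CH:9][CH2:6]N(C)[CH2:7]1`. The drawn ring has five atoms, four carbons and one nitrogen, and the nitrogen bears a methyl group. C7 and C6 are the two ring carbons bonded to that nitrogen, so the hydrogens H7 and H6 start on carbons one atom apart. Each of these two carbons is a methylene: C7 carries H7 and one further hydrogen, and C6 carries H6 and one further hydrogen. C5 stands next to C7 and bears the side chain, a methylene joined to a methyl ester. C9 stands next to C6 and bears one hydrogen. C5 and C9 share the one double bond of the ring.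

Now look across the arrow. Two species stand there: a hydrogen molecule built from H6 and H7, and `COC(=O)C[c:5]1[cH:9][cH:6]n(C)[cH:7]1`, a pyrrole ring with the methyl group on nitrogen and the side chain on C5. In that ring C7, C6 and C9 each carry one hydrogen. So one hydrogen leaves each of the two carbons flanking the nitrogen, and these two hydrogens depart bonded to each other. In the ring, the double bond as drawn gives way to two double bonds, one on each side of its old position, and each carbon that gives up a hydrogen becomes part of one of them. Counting it through, two bonds to hydrogen break, one new bond forms between the two hydrogens, and three ring bonds change their order. The side chain, its ester and the methyl group on nitrogen stand unchanged on both sides of the arrow.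

How high, then, is the barrier for this one step?

Energies are electronic, at B3LYP-D3(BJ)/def2-SVP; the barrier is counted from the minimum at the reactant end of the path; each number in a solvent rests on single points at the gas-phase geometries and is set against the gas phase; 0.5 kcal/mol or less counts as about the same. For this loss of two hydrogens the calculation finds a barrier of 45.9 kcal/mol in the gas phase. In acetonitrile the conductor-like model lowers the barrier by 1.1 kcal/mol and SMD lowers it by 1.0 kcal/mol. In toluene the conductor-like model lowers the barrier by 0.6 kcal/mol and SMD lowers it by 0.4 kcal/mol: the second counts as about the same as in the gas phase. Acetonitrile and toluene leave the barrier about where the other does, 0.5 kcal/mol apart, both in the conductor-like model. The charges are IAO charges. The named atoms are the ring carbons C7, C5, C6 and C9 and the hydrogens H6 and H7: H6-C6 breaks, C7-H7 breaks, H6-H7 forms, C6-C9 rises to a double bond, C5-C7 rises to a double bond and C9-C5 drops to a single bond. Signs aside, the named atoms bear 0.25 e less charge at the transition state than at the reactant end of the path. Of every 100 steps computed alike whose named atoms bear over 0.10 e less charge, signs aside, at the transition state, acetonitrile in the conductor-like model lowers the barrier in 31, leaves it about the same in 35 and raises it in 34: this step is one of the 31 with the lower barrier; in SMD acetonitrile lowers this step's barrier.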